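`N[CH:9]([C:7](=O)O)[N:4](O)[NH2:5]`

The bonds of this step change in a ring of four atoms at the saddle point, C7, C9, N4 and N5, and the reaction as drawn is `N[CH:9]([C:7](=O)O)[N:4](O)[NH2:5]>>O=[C:7](O)[NH2:5].N/[CH:9]=[N:4]\O`. A carbon-nitrogen bond forms, a carbon-carbon bond breaks, a nitrogen-nitrogen bond breaks and a carbon-nitrogen single bond becomes a double bond: this step and the other members of its class, steps that start from one molecule, taken from a public data set and computed anew, share this pattern of bonds. For the class it counts which bonds change and which of them share an atom, nothing else in the molecule; no member has more than 9 non-hydrogen atoms. The reactant is an open chain built around C9, a carbon that bears a hydrogen, an amino group, the carboxylic acid carbon C7 and N4. C7 carries a carbonyl oxygen and a hydroxyl group. N4 has three single bonds: to C9, to a hydroxyl oxygen and to N5, the terminal nitrogen with two hydrogens. Two bonds break in the step: C7-C9, which joins the acid carbon to the chain, and N5-N4, the nitrogen-nitrogen link. C7-N5 forms between two atoms that share no bond in the reactant. C9-N4 rises to a double bond. The step gives two products. One is carbamic acid, `[NH2:5][C:7](=O)O`, in which C7 now bears N5 beside its carbonyl oxygen and hydroxyl group. The other is `N/[CH:9]=[N:4]\O`, with a new double bond between C9 and N4, where C9 bears the amino group and a hydrogen and N4 bears the hydroxyl group. In this class one molecule passes through the saddle point; its barriers here are measured from the minimum at the reactant end of the path, at B3LYP-D3(BJ)/def2-SVP, gas phase, on that level's own geometries and harmonic frequencies. No vibration is ever at rest; what all of them keep at absolute zero is the zero-point energy, and its change enters the barrier. The electronic barrier of this step, 67.6 kcal/mol, becomes 64.6 kcal/mol with zero-point energy: the correction amounts to -3.0 kcal/mol. 55 steps counted for the class: a median correction of -3.0 kcal/mol, four in five between -3.9 kcal/mol and -1.9 kcal/mol; this step's correction lies inside that range. With 3.0 kcal/mol taken off, the electronic barrier met the barrier with zero-point energy within 1.1 kcal/mol in at least four of five counted steps; the same serves for a further step of the class. Applied here the rule yields 64.6 kcal/mol, the calculation 64.6 kcal/mol; that leaves 0.0 kcal/mol, which is inside the margin.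

How often such an estimate holds was counted on some computed cases of the class; for further cases it may hold less often.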